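`[CH:6]#[N+:9][S-:7].COC[C:8](c1ncco1)=[O:3]`

What does it take to make C6-O3 and S7-C8 in this step, and which bonds give way to them?

Start with the reaction as drawn: `[CH:6]#[N+:9][S-:7].COC[C:8](c1ncco1)=[O:3]>>COC[C@:8]1(c2ncco2)[S:7][N:9]=[CH:6][O:3]1`.

As drawn, from left to right, this step is a 1,3-dipolar cycloaddition of a nitrile sulfide to a carbonyl group.

Two bonds form: C6-O3 joins the carbon end of the nitrile sulfide to the carbonyl oxygen, and S7-C8 joins its sulfur to the carbonyl carbon. No atom leaves its partner, and no bond is lost outright. O3-C8 drops to a single bond, and C6-N9 goes from the triple bond of the drawing to a double bond.

On the left stand two molecules. The nitrile sulfide is a chain of three heavy atoms: C6 carries one hydrogen and is triply bonded to N9, which bears a formal positive charge and is bonded to S7, which bears a formal negative charge. The partner is a ketone: C8 is double-bonded to O3 and carries a methoxymethyl group and an oxazole ring, attached through the ring carbon between its nitrogen and its oxygen.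

On the right stands one neutral molecule, with a new five-membered ring that runs C8, S7, N9, C6, O3 and back to C8. C8 now bears four different groups: S7, O3, the methoxymethyl group and the oxazole ring, and the product is drawn with one configuration at that centre.

By reaction energy is meant the difference between the separate, relaxed molecules of the two sides; electronic energies in the gas phase are used throughout; one set of geometries, optimised at B3LYP-D3(BJ)/def2-SVP, serves both levels.

This step's reaction energy is -33.0 kcal/mol at B3LYP-D3(BJ)/def2-SVP and -40.3 kcal/mol at ωB97M-V/def2-TZVP: a shift of -7.3 kcal/mol.

Over 63 counted steps of this class, the median shift is -8.3 kcal/mol and eight of ten fall between -10.0 kcal/mol and -6.9 kcal/mol; this step, one of those counted, lies inside that span.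

With a further step of this class in hand, the class's rule gives that step's reaction energy at ωB97M-V/def2-TZVP as the one at B3LYP-D3(BJ)/def2-SVP less 8.3 kcal/mol, usually to within 1.7 kcal/mol (how far that span reaches from its median); the margin tells how well the one level can stand in for the other in this class, not how accurate either is.

Applied to this step, the rule turns -33.0 kcal/mol into -41.3 kcal/mol (less 8.3 kcal/mol); at ωB97M-V/def2-TZVP the calculation gives -40.3 kcal/mol, 1.0 kcal/mol away, inside the margin.

How often such an estimate holds was counted on some computed cases of the class; for further cases it may hold less often.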